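As drawn in `C=CC[N:1]=[N+:2]=[N-:9].COC(=O)OC[C:6]#[CH:3]>>C=CC[n:1]1[n:2][n:9][c:6](COC(=O)OC)[cH:3]1`, an allyl group sits on N1 of the azide, joined to it through a methylene carbon. N1 stands at one end of the nitrogen chain, N2 in the middle carries the formal positive charge, and N9 at the other end carries the formal negative charge and bears no substituent. The partner is a terminal alkyne, its triple bond running between C3 and C6. C3 bears a hydrogen atom. C6 bears a methylene carbon, which is bonded to an oxygen of a methyl carbonate group. The azide adds across the triple bond through its two ends: N1-C3 forms at the unsubstituted alkyne carbon, and N9-C6 forms at the carbon that bears the methylene group. No bond breaks in the drawing. The product holds a new five-membered triazole ring of N1, N2, N9, C6 and C3, in which N1 bears the allyl group, C3 its hydrogen, C6 the methylene carbon, and N9 only its two ring neighbours.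

37 reactions that we have computed ourselves make up a card (the numbers of one class's reactions, counted together) of this reaction's class: each is, as drawn, a 1,3-dipolar cycloaddition of an azide to an alkyne; they all pair an azide with a terminal alkyne; of each the card counts the path that bonds the substituted carbon of the alkyne to the terminal nitrogen of the azide. From one of the card's reactions to the next the group on the azide's nitrogen and the group on the methylene carbon beside a terminal triple bond change; nothing else that is drawn differs among them. Electronic energies throughout, at ωB97M-V/def2-TZVP//B3LYP-D3(BJ)/def2-SVP in the gas phase; barriers are measured from the separated molecules. The card's median barrier is 19.4 kcal/mol, and eight of ten of its barriers lie between 17.6 kcal/mol and 20.5 kcal/mol. Tried on its own members, each left out in turn, the median of the others misses the calculated barrier by 0.8 kcal/mol on the mean; 89% of these estimates lie within two kcal/mol. The estimate for this reaction is 19.4 kcal/mol: the median of the members beside it. Computed, this reaction's barrier comes to 17.0 kcal/mol. Held against the range that eight in ten of the card's barriers fill, this barrier lies under its lower end. The estimate stands 2.4 kcal/mol too high, which is larger than the 0.8 kcal/mol that the card errs by on the mean. At the saddle point, N1-C3 spans 2.15 Å to 2.21 Å over the card's middle eight tenths, is estimated at 2.18 Å and calculated at 2.15 Å; N9-C6 spans 2.17 Å to 2.24 Å over the card's middle eight tenths, is estimated at 2.20 Å and calculated at 2.23 Å. To within 0.03 Å the estimate makes the two forming bonds equally long, whereas the calculation has N9-C6 as the longer.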